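`CC(C)[C:4]1=[C:2](Cl)[C:7](=[O:6])[C:5](=[O:8])[O:9]1>>CC(C)[C:4]([C:2](Cl)=[C:7]=[O:6])=[O:9].[C-:5]#[O+:8]`

`N#Cc1cccc([C:4]2=[C:2](Cl)[C:7](=[O:6])[C:5](=[O:8])[O:9]2)c1>>N#Cc1cccc([C:4]([C:2](Cl)=[C:7]=[O:6])=[O:9])c1.[C-:5]#[O+:8]`

One class holds both reactions shown: taken from left to right as drawn, either one is a loss of carbon monoxide from a furan-2,3-dione to an alpha-oxoketene.

The isopropyl member and the 3-cyanophenyl member share one five-membered ring on the left-hand side, built from four carbons and one oxygen, with a chlorine on one ring carbon. Going round it, O9 is bonded to C4 and C5, C4 is double-bonded to C2, the carbon with the chlorine, and C2 is bonded to C7. C7 and C5 are neighbours, and each is a carbonyl carbon, C7 with O6 and C5 with O8. Each left-hand side is a single molecule. Each right-hand side is two molecules: carbon monoxide, made of C5 and O8, and an open chain with a ketone at C4 and a ketene unit running through C2, C7 and O6. In both reactions O9-C5 breaks and C5-C7 breaks, and the ring is gone. O9-C4 rises to a double bond, C7-C2 rises to a double bond, C2-C4 drops to a single bond, and C5-O8 rises to a triple bond. The one changed group is the group on C4: isopropyl in the isopropyl member, 3-cyanophenyl in the 3-cyanophenyl member. On each side it is bonded directly to C4, an atom whose bonds change, and it ends up in the open chain. The cyano group of the 3-cyanophenyl member stands further off, meta on the benzene ring.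

The reaction energies compared are electronic ones, from the single level B3LYP-D3(BJ)/def2-SVP; one definition serves both members: right-hand side less left-hand side, taken between the separate, relaxed molecules of the two sides; lower means further towards the negative; at 1.0 kcal/mol or less apart, two reaction energies are too close to call; reactants and products keep their gas-phase structures, and the solvent model is applied to these in a single-point calculation.

For the reaction energy in the gas phase the calculation returns 25.3 kcal/mol for the isopropyl member and 27.8 kcal/mol for the 3-cyanophenyl member, so that the isopropyl member lies 2.5 kcal/mol lower.

The isopropyl member has a reaction energy of 26.6 kcal/mol in a conductor-like polarizable continuum model of toluene, the 3-cyanophenyl member one of 28.8 kcal/mol; the two differ by 2.2 kcal/mol, with the isopropyl member the lower.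

The difference, the 3-cyanophenyl member's reaction energy less the isopropyl member's, is what a formal exchange would cost or give: the 3-cyanophenyl member's reaction forwards together with the isopropyl member's backwards.

The step from the gas phase to the conductor-like model of toluene changes the reaction energy of the isopropyl member by +1.3 kcal/mol and that of the 3-cyanophenyl member by +1.0 kcal/mol; with its sign, the difference is +2.5 kcal/mol before and +2.2 kcal/mol after the change, 0.3 kcal/mol apart.

For 341 pairs from 235 reactions of the class, by size, reaction energies shift by 0.9 kcal/mol in the median and differences change by 0.2 kcal/mol; eight in ten differences change by no more than 0.5 kcal/mol; of 196 pairs with a lower member in the gas phase, that member is still the lower in the conductor-like model of toluene in 190, the other one in none, and the call is too close in 6; this pair is part of that count.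

If a further pair from the class is to be judged, the difference in the gas phase serves as the estimate in the conductor-like model of toluene, to within 0.5 kcal/mol eight times out of ten; in 190 of the 196 ranked pairs the lower member stays the same; one reaction energy alone shifts by 0.9 kcal/mol in the median, at least double the 0.2 kcal/mol of a difference; the counts compare one setting with the other and give no verdict on the continuum model.

Held against that rule, this pair's difference changes by 0.3 kcal/mol, within the rule's 0.5 kcal/mol; the ranking is the same both times: the isopropyl member lies lower in the gas phase and in the conductor-like model of toluene.

How often such an estimate holds was counted on some computed cases of the class; for further cases it may hold less often.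

B3LYP-D3(BJ)/def2-SVP puts the gas-phase reaction energies too high: on the same geometries ωB97M-V/def2-TZVP gives +19.0 kcal/mol for the isopropyl member and +19.3 kcal/mol for the 3-cyanophenyl member. By those values the two reaction energies are too close to rank. In toluene, by the same solvent shifts as above, they become +20.3 kcal/mol for the isopropyl member and +20.3 kcal/mol for the 3-cyanophenyl member, so there the two reaction energies are too close to rank.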